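Bonds to make and break, straight from `Cl[B:9](Cl)[CH2:2]/[CH:3]=[CH:8]/c1ccccc1>>Cl[B:9](Cl)[C@H:8](c1ccccc1)[CH:3]=[CH2:2]`: B9-C8 forms and B9-C2 breaks. As drawn, from left to right, this step is a 1,3-borotropic shift of an allylboron compound. Reactant, as drawn: a neutral molecule with an open-chain allyl unit. B9 has three bonds, to two chlorine atoms and to C2. C2 is a methylene carbon with two hydrogens, and its other bond goes to C3. C3 has one hydrogen and a double bond to C8. That double bond is drawn trans, with C2 and the phenyl ring on opposite sides. C8 has one hydrogen and carries the phenyl ring directly. The three-carbon chain runs C2, C3, C8, with boron at one end and the phenyl ring at the other.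

The boron-carbon pair is one part of the change. In the same step, C3-C8 drops to a single bond and C2-C3 rises to a double bond. My list has four bonds, all among B9, C2, C3 and C8.

New in the product: the terminal C2-C3 double bond, with C2 now a methylene end bearing no boron, and C8 now bearing boron, the phenyl ring, one hydrogen and C3. C8 is drawn as a stereocentre with one specific configuration, and the reactant as drawn has no stereocentre. Both chlorine atoms stay on B9. Each chain carbon keeps its hydrogen count: two on C2, one on C3, one on C8. Gas phase, electronic energies, barriers from the reactant at its lowest located minimum; the geometries come from B3LYP-D3(BJ)/def2-SVP. At B3LYP-D3(BJ)/def2-SVP this step's barrier is 26.0 kcal/mol, at B3LYP-D3(BJ)/def2-TZVP 27.4 kcal/mol: a move by +1.4 kcal/mol. That move has a median of +2.1 kcal/mol in its class (131 steps computed alike) and runs from +1.6 kcal/mol to +3.0 kcal/mol in eight of ten: this step lies under the lower end of that span. In eight of ten or more of these steps the class's median, added to the barrier at B3LYP-D3(BJ)/def2-SVP, gave the barrier at B3LYP-D3(BJ)/def2-TZVP to within 0.9 kcal/mol: on a next step of the class computed alike allow for that much. This step's own sum, 28.1 kcal/mol, misses its barrier at B3LYP-D3(BJ)/def2-TZVP by 0.7 kcal/mol: within the allowance; the allowance is the longer of the span's two sides, so a step beyond the span's nearer end can still lie within the allowance; without the median added the miss is 1.4 kcal/mol; this step is itself among the 131 steps counted.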